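Both paths start from the same two molecules, `C/[N+:9]([CH2-:10])=[CH:4]/[C:1](C)=O` and `FC(F)(F)C[C:2]#[CH:3]`. One molecule has a formal plus charge on N9 and a formal minus charge on the methylene end C10, and C4, doubly bonded to N9, bears an acetyl group. The other is a terminal alkyne: C3 carries a hydrogen, and C2 carries a methylene group with the trifluoromethyl group on it. Each drawn product holds a five-membered ring with one nitrogen in it, and the triple bond of the alkyne is a double bond in each product, while the C4-N9 double bond has become a single bond.

Where, then, do the paths part? They part at the question of which alkyne carbon meets which end of the other molecule. The substituted carbon at substituted carbon path is drawn as `C/[N+:9]([CH2-:10])=[CH:4]/[C:1](C)=O.FC(F)(F)C[C:2]#[CH:3]>>C[N:9]1[CH2:10][CH:3]=[C:2](CC(F)(F)F)[C@@H:4]1[C:1](C)=O`, and here C4-C2 and C10-C3 form. The substituted carbon at unsubstituted carbon path is drawn as `C/[N+:9]([CH2-:10])=[CH:4]/[C:1](C)=[O:5].FC(F)(F)C[C:2]#[CH:3]>>C[N:9]1[CH2:10][C:2](CC(F)(F)F)=[CH:3][C@@H:4]1[C:1](C)=[O:5]`, and here C4-C3 and C10-C2 form. Two bonds form on each path. In `C[C:1](=O)[C@H:4]1[C:2](CC(F)(F)F)=[CH:3][CH2:10][N:9]1C`, C2 is bonded to C4, the ring carbon with the acetyl group. In `C[C:1](=[O:5])[C@H:4]1[CH:3]=[C:2](CC(F)(F)F)[CH2:10][N:9]1C`, C2 is bonded to the ring methylene carbon C10.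

Three questions stay open. How far have the new bonds come at each transition state? How high is each barrier above the common zero? Do the two barriers stand apart?

Take the substituted carbon at substituted carbon path. In both transition states, the carbonyl of the acetyl group is s-cis to the reacting C4-N9 double bond. Which of the two forming bonds is the longer distance at the saddle point? C4-C2 at the transition state of the substituted carbon at substituted carbon path, 2.60 Å, is longer than C10-C3, 2.29 Å. To gauge how far a forming bond has come, note that bond orders are Wiberg bond orders in the IAO basis, at B3LYP-D3(BJ)/def2-SVP. On average the two forming bonds stand at 22% of their change in bond order at the transition state of the substituted carbon at substituted carbon path.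

The same two questions go to the substituted carbon at unsubstituted carbon path, with its own pair of bonds. C4-C3 at the transition state of the substituted carbon at unsubstituted carbon path, 2.48 Å, is longer than C10-C2, 2.32 Å. On average the two forming bonds stand at 24% of their change in bond order at the transition state of the substituted carbon at unsubstituted carbon path.

With both saddle points in view, how high does each one stand? What follows is electronic energy at ωB97M-V/def2-TZVP on geometries from B3LYP-D3(BJ)/def2-SVP in the gas phase, with each barrier counted from the separated molecules, wherever nothing else is named. In the calculation, the barrier in electronic energy above the separated molecules at ωB97M-V/def2-TZVP//B3LYP-D3(BJ)/def2-SVP in the gas phase on the substituted carbon at substituted carbon path, 5.1 kcal/mol, and that on the substituted carbon at unsubstituted carbon path, 5.3 kcal/mol, are about the same.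

Do these two barriers stand apart? As a gap, the barrier in electronic energy above the separated molecules at ωB97M-V/def2-TZVP//B3LYP-D3(BJ)/def2-SVP in the gas phase of the substituted carbon at unsubstituted carbon path and that of the substituted carbon at substituted carbon path lie 0.2 kcal/mol apart, which counts as about the same. On this count, the substituted carbon at substituted carbon path and the substituted carbon at unsubstituted carbon path lie too close to name a winner.

What sets the two transition states apart, then? Start with their place on the path: the transition state is early in both paths. Next comes the progress of the forming bonds, set side by side: the mean share of their change in bond order that the two forming bonds have made at the transition state of the substituted carbon at substituted carbon path, 22%, and that at the transition state of the substituted carbon at unsubstituted carbon path, 24%, are about the same.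

How evenly do the two bonds form on each path? Here the calculation has a figure for each saddle point: the synchronicity at the transition state of the substituted carbon at substituted carbon path, 0.79, is smaller than that at the transition state of the substituted carbon at unsubstituted carbon path, 0.87.

And the two products, each with its ring closed? For these, the computed result is that the reaction energy in electronic energy between the separate, relaxed molecules of the two sides at ωB97M-V/def2-TZVP//B3LYP-D3(BJ)/def2-SVP in the gas phase on the substituted carbon at substituted carbon path, -73.6 kcal/mol, and that on the substituted carbon at unsubstituted carbon path, -72.8 kcal/mol, are about the same.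

Counted once again with the method of the geometries, the barrier in electronic energy above the separated molecules at B3LYP-D3(BJ)/def2-SVP in the gas phase on the substituted carbon at unsubstituted carbon path, 1.5 kcal/mol, is higher than that on the substituted carbon at substituted carbon path, 0.3 kcal/mol.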